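Two bonds carry this step, `c1(/C=[N+](\[O-:4])Cc2ccccc2)ccc([O-])c(c1)OC.[Br:2][CH2:1]C=C>>c1c(c(cc(c1)/C=[N+](/Cc1ccccc1)[O:4][CH2:1]C=C)OC)[O-].[Br-:2]`: O4-C1 forms and C1-Br2 breaks. The change drawn is a displacement of halide from an alkyl halide by an anion. As drawn, O4 is the negatively charged oxygen on the nitrogen of the substrate, and C1 is the methylene carbon of the allyl bromide that carries Br2. The substrate has a second negative oxygen on its ring, beside the methoxy group, and that oxygen stays untouched in the product. In the product the nitrogen keeps its positive charge, O4 carries the allyl group, and Br2 is a bromide anion. How high is the barrier for this step? Which kind of energy is being quoted, and where does the count begin?

Values are gas-phase electronic energy, measured from the isolated molecules, unless noted. The origin of energies and structures is OrbMol v2, which is a neural network potential. In those terms the step has a barrier that comes to 3.4 kcal/mol in electronic energy above the separate molecules. The barrier rests on one starting conformer.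

What becomes of that figure in free energy? Free energy (298 K and 1 atm, low modes treated after Grimme) instead of electronic energy raises the barrier measured from the separate molecules by 14.6 kcal/mol. In the treatment of low modes after Grimme, each vibration's entropy is placed between that of a harmonic oscillator and that of a free rotor, closer to the rotor the softer the vibration, while zero-point energy and enthalpy stay harmonic. The step then has a barrier that comes to 18.0 kcal/mol in free energy above the isolated molecules.

Where else can the count begin? The two molecules can stand apart, or they can lie against each other as a single pair before any bond changes. The second choice brings a barrier that comes to 17.0 kcal/mol in electronic energy above the complex of the two partners. Set against the first figure, counting from the two partners' complex instead of the isolated molecules puts 13.6 kcal/mol on the electronic barrier. In free energy the second choice gives a barrier that comes to 17.0 kcal/mol in free energy above the complex of both partners. The potential aims to copy ωB97M-V with def2-TZVPD.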